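Let's start with what you can read off the drawing. One partner is `[CH2-:2][N+:3]#[C:9]CC`, with an ethyl group on C9, a bare methylene end at C2, and N3 between them. The other partner is an alkyne. Here is the reaction as drawn for the (methoxycarbonyl)methyl member: `CC[C:9]#[N+:3][CH2-:2].COC(=O)C[C:5]#[C:8]C>>CC[C:9]1=[N:3][CH2:2][C:8](C)=[C:5]1CC(=O)OC`. Which bonds must form? Two of them, C9-C5 and C2-C8.

What differs between the two members? One group, the one on C5. In `C[C:8]#[C:5]CC(=O)OC` that atom carries the (methoxycarbonyl)methyl group, with a saturated carbon between the ester and the triple bond. In `C[C:8]#[C:5]c1ccc(C#N)cc1` it carries the 4-cyanophenyl ring. C8 carries a methyl group in both. The varied group therefore stands directly on an atom that gains a bond.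

What would you expect from these structures alone? The forecaster pictured the methylene end pushing electron density into the alkyne. The forecaster reasoned that the barrier would depend on how well the alkyne accepts that density. The saturated carbon should insulate the ester carbonyl from the triple bond, and that alkyne should behave like a plain dialkyl alkyne. The aryl ring should be conjugated with the triple bond, and the cyano group should pull density through it. That pull should lower the acceptor orbital of the alkyne and spread charge at C5 over the ring. The forecaster expected the 4-cyanophenyl member to have the lower barrier, and it guessed a figure for the gap.

Now the energies: unless something else is named, an energy here is an electronic energy at ωB97M-V/def2-TZVP on geometries from B3LYP-D3(BJ)/def2-SVP in the gas phase and a barrier is counted from the complex of the two partners. The blind forecast that the 4-cyanophenyl member would have the lower barrier holds: the barrier in electronic energy above the complex of the two partners at ωB97M-V/def2-TZVP//B3LYP-D3(BJ)/def2-SVP in the gas phase for the 4-cyanophenyl member, 13.1 kcal/mol, is lower than that for the (methoxycarbonyl)methyl member, 14.5 kcal/mol. On the size of the difference, the blind forecast of 4.0 kcal/mol for the gap by which the 4-cyanophenyl member would lie below the other, both barriers taken in electronic energy above the complex of the two partners at ωB97M-V/def2-TZVP//B3LYP-D3(BJ)/def2-SVP in the gas phase, came out 2.6 kcal/mol too large. The barrier in electronic energy above the complex of the two partners at ωB97M-V/def2-TZVP//B3LYP-D3(BJ)/def2-SVP in the gas phase of the 4-cyanophenyl member lies 1.4 kcal/mol below that of the (methoxycarbonyl)methyl member.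

So what do the two transition states look like? You changed the group on C5. The bond to ask about next is the one that C5 forms: C9-C5 at the transition state of the (methoxycarbonyl)methyl member, 2.46 Å, is shorter than that bond at the transition state of the 4-cyanophenyl member, 2.52 Å. Then take the bond at the methyl end: C2-C8 at the transition state of the (methoxycarbonyl)methyl member, 2.49 Å, is longer than that bond at the transition state of the 4-cyanophenyl member, 2.43 Å. Inside each member, how do the two bonds compare? C9-C5 at the transition state of the (methoxycarbonyl)methyl member, 2.46 Å, and C2-C8, 2.49 Å, are about the same, and C2-C8 at the transition state of the 4-cyanophenyl member, 2.43 Å, is shorter than C9-C5, 2.52 Å.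

One note on terms: charges are IAO charges and bond orders are Wiberg bond orders in the IAO basis, at B3LYP-D3(BJ)/def2-SVP. C2-C8 and C9-C5 are about equally far along at the transition state of the (methoxycarbonyl)methyl member, and the transition state is early in both members. Where does each path end? The reaction energy in electronic energy between the minima at the two ends of the path at ωB97M-V/def2-TZVP//B3LYP-D3(BJ)/def2-SVP in the gas phase for the 4-cyanophenyl member, -89.4 kcal/mol, is higher than that for the (methoxycarbonyl)methyl member, -91.5 kcal/mol.

Back to the transition states, and the reacting atoms of the alkyne one at a time. The charge on C5 at the transition state of the (methoxycarbonyl)methyl member, -0.09 e, and that at the transition state of the 4-cyanophenyl member, -0.09 e, are about the same. Moving across the triple bond, the charge on C8 at the transition state of the 4-cyanophenyl member, -0.04 e, is more positive than that at the transition state of the (methoxycarbonyl)methyl member, -0.07 e. And on the other side of the forming ring? The charge on C9 at the transition state of the (methoxycarbonyl)methyl member, 0.04 e, is more negative than that at the transition state of the 4-cyanophenyl member, 0.08 e.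

Does the charge on C9 go along with the barrier in this pair?

In this pair the lower barrier in electronic energy above the complex of the two partners at ωB97M-V/def2-TZVP//B3LYP-D3(BJ)/def2-SVP in the gas phase goes with the more positive charge on C9 at the transition state.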